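Let us start with what you can read off the drawing, the groups that sit on and next to the reacting atoms: `CC(C)(C)[C+]([CH:7]=[CH2:1])/[CH:3]=[CH:8]/C>>CC(C)(C)C1=[CH:3][C@@H:8](C)[CH2:1][CH+:7]1`. What do you see on the left? You see a cation, with a formal positive charge on a central carbon that carries no label. That central carbon bears a tert-butyl group and is bonded to both C7 and C3, so the tert-butyl group sits next to those two atoms. Now walk out along each arm. On one side, C7 holds one hydrogen and is double-bonded to C1, a methylene end with no substituent. On the other side, C3 holds one hydrogen and is double-bonded to C8, and C8 bears a methyl group and one hydrogen. The drawing gives that arm as trans. So the two ends of the chain differ: C1 carries hydrogens alone, and C8 carries the methyl group.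

The step drawn here, read from left to right, is a 4 pi electrocyclic ring closure of a pentadienyl cation.

Which bonds change? The two ends of the chain, C1 and C8, are joined, and C1-C8 forms. No bond breaks. C1-C7 drops to a single bond, and C3-C8 drops to a single bond.

And what is the molecule on the right? It is a ring of five carbons. Going round it, you meet the carbon with the tert-butyl group, then C3, C8, C1 and C7, and then you are back where you began. C8 is now a stereocentre, with its methyl group and its hydrogen, and C1 is a ring methylene between C8 and C7. The double bond of the product stands between C3 and the carbon with the tert-butyl group. The formal positive charge stands on C7, which still holds one hydrogen. So the tert-butyl group stays on its carbon, and that carbon is bonded to both C3 and the charged C7.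

How far along its path does this step reach its saddle point, and where does that stand among its like?

Counted from the minimum at the reactant end of the path, the energies are electronic, at B3LYP-D3(BJ)/def2-SVP in the gas phase; how far a bond has come is measured by the share made of its change in Wiberg bond order from end to end of the path. 9.6 kcal/mol is the barrier, -10.8 kcal/mol the reaction energy. The saddle point in numbers: C1-C8 2.14 Å (bond order 0.41). At the saddle point the forming bond has come 37% of its way; its class, 180 steps computed alike, has a median of 29%, with eight of ten from 21% to 43%: this step lies inside that span. Of these steps the half with a reaction energy of -21.1 kcal/mol or under has its saddle points at a median of 25%, the other half at 38%: in this class the bonds have come less far at the saddle points of the more downhill steps; this step is of the less downhill half. Over 154 classes computed alike the classes' saddle points lie at a median of 26% in the most downhill third of the classes, by their median reaction energies (-108.0 kcal/mol to -35.0 kcal/mol), of 39% in the middle third and of 51% in the third at the uphill end (-10.0 kcal/mol to +38.3 kcal/mol); this step's class, at -21.1 kcal/mol, stands in the middle third; for related steps textbooks know this direction, the more downhill the earlier the saddle point, as the Hammond postulate. Within 14 points of the median of this step's class: there lie eight of ten or more of its steps, and so much a next step of the class has to allow for; less far the more downhill that next step is.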